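`C/[N+:1]([CH2-:4])=[CH:10]/[C:6](C)=O.FC(F)(F)[CH:2]=[CH2:5]`

Study notes: one reaction, four alkene partners. Start with the first reactant, the same in every member: `C/[N+:1]([CH2-:4])=[CH:10]/[C:6](C)=O`. Three atoms form its reacting unit. C4 at one end is a bare methylene carbon with the formal negative charge. N1 in the middle has the formal positive charge and a methyl group of its own, and it is double-bonded to C10 as drawn. C10 at the other end is a methine carbon, and it bears the acetyl group through C6.

The second reactant is an alkene with two different ends: C5 is a bare methylene carbon, and C2 carries the one group that changes from member to member. The whole step for the trifluoromethyl member goes like this: `C/[N+:1]([CH2-:4])=[CH:10]/[C:6](C)=O.FC(F)(F)[CH:2]=[CH2:5]>>C[N:1]1[CH2:4][C@H:2](C(F)(F)F)[CH2:5][C@H:10]1[C:6](C)=O`. Reading across, C10-C5 forms, C4-C2 forms, and C5-C2 and N1-C10 each drop to a single bond. The product `C[C:6](=O)[C@@H:10]1[CH2:5][C@@H:2](C(F)(F)F)[CH2:4][N:1]1C` has a five-membered ring containing one nitrogen. In that ring, C5 ends up between C10 and C2, and C4 ends up between C2 and N1.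

What differs sits directly on C2, the alkene carbon that bonds to C4. The trifluoromethyl member, `[CH2:5]=[CH:2]C(F)(F)F`, has a carbon there bearing three fluorines. The methylseleno member, `[CH2:5]=[CH:2][Se]C`, has selenium there, and that selenium carries a methyl group. The cyanomethyl member, `[CH2:5]=[CH:2]CC#N`, has a methylene carbon there, and that carbon carries the cyano group. The nitro member, `[CH2:5]=[CH:2][N+](=O)[O-]`, has a nitrogen there with a formal positive charge, bonded to two oxygens. Sorted by the atom bonded to C2, trifluoromethyl and cyanomethyl make a carbon pair, while methylseleno and nitro make a pair with selenium and nitrogen.

Now the forecast made from the structures alone. The forecaster reasoned that everything would turn on how the group on C2 tunes the frontier orbitals of the alkene. The forecaster assumed that C4 would stay the nucleophilic end of the first reactant (probably a mistake, as that end is more likely the acetyl-bearing C10), and that electron-poor alkenes with a lowered empty orbital would react fastest. The nitro group was expected to be the strongest acceptor and to give the lowest barrier. The trifluoromethyl group should withdraw by induction alone, and it should come second with a weaker activation. The methylseleno group was expected to come third. As a lone-pair donor it would ordinarily deactivate, but its large, polarizable selenium should keep the alkene responsive. The cyanomethyl group should act only through a diluted inductive pull across a saturated carbon, and its alkene was expected to be essentially unactivated, with the highest barrier.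

Before the energies, energies are given in electronic energy at ωB97M-V/def2-TZVP//B3LYP-D3(BJ)/def2-SVP in the gas phase, unless something else is named, and a barrier is counted from the separated molecules. Concerning the four barriers, the blind forecast that the barriers would rise in the order the nitro member, the trifluoromethyl member, the methylseleno member and the cyanomethyl member holds as far as the calculation tells them apart: in rising order of the barrier in electronic energy above the separated molecules at ωB97M-V/def2-TZVP//B3LYP-D3(BJ)/def2-SVP in the gas phase: the nitro member, -5.0 kcal/mol; the trifluoromethyl member, 0.1 kcal/mol; the methylseleno member, 3.7 kcal/mol, and the cyanomethyl member, 4.4 kcal/mol, about the same. The calculation spans a range of 9.4 kcal/mol between the lowest and the highest value of the barrier in electronic energy above the separated molecules at ωB97M-V/def2-TZVP//B3LYP-D3(BJ)/def2-SVP in the gas phase in the series.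

Three quantities to check against the barriers, one at a time. Does the reaction energy go along with the barrier here? In rising order of the reaction energy in electronic energy between the separate, relaxed molecules of the two sides at ωB97M-V/def2-TZVP//B3LYP-D3(BJ)/def2-SVP in the gas phase: the trifluoromethyl member, -59.1 kcal/mol, and the nitro member, -58.9 kcal/mol, about the same; the cyanomethyl member, -57.1 kcal/mol, and the methylseleno member, -56.3 kcal/mol, about the same. Among the four members, in every pair that differs in both, the lower barrier in electronic energy above the separated molecules at ωB97M-V/def2-TZVP//B3LYP-D3(BJ)/def2-SVP in the gas phase goes with the lower reaction energy between the separate, relaxed molecules of the two sides; in one further pair the barrier differs though the reaction energy does not.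

And the bond lengths at the transition state? In rising order of the length of C4-C2 at the transition state: the cyanomethyl member, 2.24 Å; the methylseleno member, 2.28 Å; the trifluoromethyl member, 2.32 Å; the nitro member, 2.45 Å. Among the four members, in every pair that differs in both, the lower barrier in electronic energy above the separated molecules at ωB97M-V/def2-TZVP//B3LYP-D3(BJ)/def2-SVP in the gas phase goes with the longer C4-C2 distance at the transition state.

Charges on the alkene carbon with the varied group come next, and the bond orders are of Wiberg's kind, in the IAO basis and the charges are IAO charges, at B3LYP-D3(BJ)/def2-SVP. In rising order of the charge on C2 at the transition state: the methylseleno member, -0.30 e; the trifluoromethyl member, -0.24 e; the cyanomethyl member, -0.16 e, and the nitro member, -0.16 e, about the same. Among the four members, in three of the four pairs that differ in both, the lower barrier in electronic energy above the separated molecules at ωB97M-V/def2-TZVP//B3LYP-D3(BJ)/def2-SVP in the gas phase goes with the less negative charge on C2 at the transition state, in the other one with the more negative; in one further pair the barrier differs though that charge does not.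

Next item on my list: how far the two forming bonds have come. The transition state is early in all four members. In numbers, the two forming bonds have made 28% of their change in bond order on average at the transition state of the trifluoromethyl member, and the two forming bonds have made 29% of their change in bond order on average at the transition state of the methylseleno member. For the remaining pair, the two forming bonds have made 33% of their change in bond order on average at the transition state of the cyanomethyl member, and the two forming bonds have made 25% of their change in bond order on average at the transition state of the nitro member.

Then how evenly the two new bonds change. The optimised structures carry a synchronicity of 0.94 at the transition state of the trifluoromethyl member and a synchronicity of 0.89 at the transition state of the methylseleno member. The remaining pair carry a synchronicity of 0.86 at the transition state of the cyanomethyl member and a synchronicity of 0.77 at the transition state of the nitro member. C4-C2 and C10-C5 are about equally far along at the transition state of the trifluoromethyl member.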